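A: Here is the step as drawn: `CS[C:5]1=[C:8](C)[C@@H:6]2[C:10](=O)[O:7][C@H:11]1[C:3](C(F)(F)F)=[CH:9]2>>O=[C:10]=[O:7].CS[c:5]1[cH:11][c:3](C(F)(F)F)[cH:9][cH:6][c:8]1C`. C11 carries the ring oxygen O7 and stands between C5, with the methylthio group, and C3, with the trifluoromethyl group. C6 carries the carbonyl carbon C10 and stands between C8, with a methyl group, and C9, which bears a hydrogen.

B: What has to break?

A: Two bonds, C6-C10 and C11-O7. That frees C10 and O7 as part of one small molecule and leaves a benzene ring behind. As drawn, from left to right, this step is a retro-Diels-Alder loss of carbon dioxide from the bicyclic adduct of a 2-pyrone and an alkyne.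

B: What would one expect from these structures alone?

A: The forecaster reasoned that a very stable leaving molecule and a benzene ring as product should make the loss easy. It reasoned that the new ring and the new carbon-oxygen pi bond should outweigh the two single bonds lost.

B: Then fix the convention for the energies.

A: Barriers are counted from the reactant at its lowest located minimum; unless something else is named they are given in electronic energy, in the gas phase, at ωB97M-V/def2-TZVP//B3LYP-D3(BJ)/def2-SVP.

B: How high is the saddle point?

A: The calculation gives a barrier of 20.7 kcal/mol in electronic energy above the reactant at its lowest located minimum at ωB97M-V/def2-TZVP//B3LYP-D3(BJ)/def2-SVP in the gas phase. The blind forecast of 28.0 kcal/mol for the barrier in electronic energy above the reactant at its lowest located minimum at ωB97M-V/def2-TZVP//B3LYP-D3(BJ)/def2-SVP in the gas phase came out 7.3 kcal/mol too high.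

B: Does that number stay put when the kind of energy changes?

A: With zero-point energy the step has a barrier of 18.7 kcal/mol in electronic energy with zero-point energy above the reactant at its lowest located minimum at ωB97M-V/def2-TZVP//B3LYP-D3(BJ)/def2-SVP in the gas phase. Enthalpy brings a barrier of 18.9 kcal/mol in enthalpy above the reactant at its lowest located minimum at ωB97M-V/def2-TZVP//B3LYP-D3(BJ)/def2-SVP in the gas phase.

B: And the free energy of activation?

A: That is the free energy of the saddle point minus the free energy of the reactant. The harmonic treatment yields a barrier of 18.2 kcal/mol in free energy (harmonic, 1 atm) above the reactant at its lowest located minimum at ωB97M-V/def2-TZVP//B3LYP-D3(BJ)/def2-SVP in the gas phase. The treatment of the low modes yields a barrier of 18.3 kcal/mol in free energy (low modes after Grimme, 1 atm) above the reactant at its lowest located minimum at ωB97M-V/def2-TZVP//B3LYP-D3(BJ)/def2-SVP in the gas phase. A change of standard state brings a barrier of 18.3 kcal/mol in free energy (low modes after Grimme, 1 M) above the reactant at its lowest located minimum at ωB97M-V/def2-TZVP//B3LYP-D3(BJ)/def2-SVP in the gas phase.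

B: Now keep the geometries and vary the functional and basis.

A: On the geometries optimised at B3LYP-D3(BJ)/def2-SVP, the saddle point's and those of the minima on both sides, the barrier in electronic energy above the reactant at its lowest located minimum in the gas phase comes to 16.5 kcal/mol at B3LYP-D3(BJ)/def2-SVP, 15.8 kcal/mol at B3LYP/6-31G(d), 22.6 kcal/mol at M06-2X/6-31G(d), 20.1 kcal/mol at PBE0-D3(BJ)/def2-SVP and 20.7 kcal/mol at ωB97M-V/def2-TZVP.

B: What do the solvent models do?

A: Going from the gas phase to the SMD (solvation model based on density) continuum model of acetonitrile at B3LYP-D3(BJ)/def2-SVP, in electronic energy, moves the barrier, counted from the reactant at its lowest located minimum, by 0.5 kcal/mol, which counts as about the same, and going from the gas phase to the SMD (solvation model based on density) continuum model of toluene at B3LYP-D3(BJ)/def2-SVP, in electronic energy, moves the barrier, counted from the reactant at its lowest located minimum, by 0.2 kcal/mol, which counts as about the same.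

B: Where does the step lead?

A: The path ends with a -46.6 kcal/mol reaction energy in electronic energy between the minima at the two ends of the path at ωB97M-V/def2-TZVP//B3LYP-D3(BJ)/def2-SVP in the gas phase. The separated products show a -42.1 kcal/mol reaction energy in electronic energy between the separate, relaxed molecules of the two sides at ωB97M-V/def2-TZVP//B3LYP-D3(BJ)/def2-SVP in the gas phase. The blind forecast of -45.0 kcal/mol for the reaction energy in electronic energy between the separate, relaxed molecules of the two sides at ωB97M-V/def2-TZVP//B3LYP-D3(BJ)/def2-SVP in the gas phase came out 2.9 kcal/mol too low.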